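The reaction as drawn is `C/[C:8]([CH3:10])=[C:6](\C)[N-:3][N+:9]#[C:5]c1ccc(Br)cc1>>C[C:8](=[CH2:10])/[C:6](C)=[N:3]\[N:9]=[CH:5]\c1ccc(Br)cc1`. On the left, C5 carries the bromophenyl ring and is joined by a triple bond to N9, which bears the positive charge. N9 is joined to N3, which bears the negative charge. N3 stands on C6, which holds a methyl group and a double bond to C8. C8 holds two methyl groups; one of them is C10, and H10 sits on it.

What must change between the two sides? H10-C10 breaks and H10-C5 forms. C10-C8 rises to a double bond, C8-C6 drops to a single bond and C6-N3 rises to a double bond. On the right, C5 carries the former H10 and a double bond to N9. The step drawn here, read from left to right, is a [1,6] shift of hydrogen from a methyl group, cis to the dipole on the far carbon of the vinyl group, to the nitrile carbon of an N-vinyl nitrile imine, giving an azine. This shift is one of two rival steps of this nitrile imine, and this calculation does not show it to beat the other, ring closure to a 4H-pyrazole.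

How high is the saddle point between these two structures? The saddle point and the minima on both sides were optimised at B3LYP-D3(BJ)/def2-SVP. Unless something else is named, an energy here is an electronic energy at B3LYP-D3(BJ)/def2-SVP in the gas phase and a barrier is counted from the reactant at its lowest located minimum. The passage of H10 from C10 to C5 meets a barrier of 22.7 kcal/mol at B3LYP-D3(BJ)/def2-SVP in the gas phase, in electronic energy, above the reactant at its lowest located minimum.

What do other levels give for the same structures? Two further levels enter as single points, and the first of them keeps the basis set and changes the functional. That calculation arrives at a barrier of 22.4 kcal/mol at PBE0-D3(BJ)/def2-SVP//B3LYP-D3(BJ)/def2-SVP in the gas phase, in electronic energy, above the reactant at its lowest located minimum. With functional and basis set both changed, the calculation yields a barrier of 22.8 kcal/mol at ωB97M-V/def2-TZVP//B3LYP-D3(BJ)/def2-SVP in the gas phase, in electronic energy, above the reactant at its lowest located minimum.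

What separates the two ends of the step? The level of the optimisation places them at a reaction energy of -21.7 kcal/mol at B3LYP-D3(BJ)/def2-SVP in the gas phase, in electronic energy, between the reactant and the product, each at its lowest located minimum. The first single point gives a reaction energy of -20.2 kcal/mol at PBE0-D3(BJ)/def2-SVP//B3LYP-D3(BJ)/def2-SVP in the gas phase, in electronic energy, between the reactant and the product, each at its lowest located minimum. The second single point gives a reaction energy of -30.1 kcal/mol at ωB97M-V/def2-TZVP//B3LYP-D3(BJ)/def2-SVP in the gas phase, in electronic energy, between the reactant and the product, each at its lowest located minimum.

How large is each shift of the barrier against the level of the optimisation, taking the levels in the same order? Set against B3LYP-D3(BJ)/def2-SVP, PBE0-D3(BJ)/def2-SVP//B3LYP-D3(BJ)/def2-SVP moves the barrier, counted from the reactant at its lowest located minimum, by 0.3 kcal/mol: the two values count as about the same; both barriers are in electronic energy in the gas phase. Next, set against B3LYP-D3(BJ)/def2-SVP, ωB97M-V/def2-TZVP//B3LYP-D3(BJ)/def2-SVP moves the barrier, counted from the reactant at its lowest located minimum, by 0.1 kcal/mol: the two values count as about the same; both barriers are in electronic energy in the gas phase.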